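`CC(C)[N+:7](O)([O-:6])[CH3:5]`

A: Two bonds change. C5-O6 forms and C5-N7 breaks: the methyl carbon C5 is bonded to N7 in the reactant and to O6 in the product. O6 is bonded to N7 on both sides.

B: Show me the pair.

A: The isopropyl member is `CC(C)[N+:7](O)([O-:6])[CH3:5]>>CC(C)[N:7](O)[O:6][CH3:5]`. The vinyl member is `C=C[N+:7](O)([O-:6])[CH3:5]>>C=C[N:7](O)[O:6][CH3:5]`. Everything apart from one group is the same.

B: Where does that group sit?

A: On N7, an atom that gives up a bond. In the drawn reactant N7 carries the formal positive charge and O6 the negative one; the drawn product has no formal charges. The varied group keeps its bond to N7 on both sides.

B: Then my questions are these. What does the exchange on N7 do to the barrier? How far has C5-N7 changed at each saddle point, and how far C5-O6? Where does each step come out in energy?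

A: A convention before any energy: energies are given in electronic energy at B3LYP-D3/TZVP in the gas phase, unless something else is named, and a barrier is counted from the reactant as the data set optimised it on its own.

The energies are the RGD1 data set's own, at B3LYP-D3/TZVP; the set assigned each saddle point to its reaction with a trained classifier and reports no path followed from any of them at a DFT level; bond orders and charges are ours, at B3LYP-D3(BJ)/def2-SVP on the data set's geometries.

B: Now the barrier.

A: In the calculation, from the vinyl member to the isopropyl member the barrier in electronic energy at B3LYP-D3/TZVP in the gas phase (above the reactant as the data set optimised it on its own) goes up by 4.3 kcal/mol, from 62.7 kcal/mol to 67.0 kcal/mol.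

B: The group stands on N7. I ask about C5-N7 next, then C5-O6. What do you mean by bond order?

A: For both bonds, by bond order is meant the Wiberg bond order in the IAO basis, at B3LYP-D3(BJ)/def2-SVP on the data set's geometries.

B: And the two saddle points side by side?

A: By those measures, the two members are about the same in the mean share of their change in bond order that the two forming and breaking bonds have made, the share of its change in bond order that C5-O6 has made, the share of its change in bond order that C5-N7 has made and the synchronicity, all at the transition state.

B: Where between the two sides does each saddle point stand?

A: On its position, the transition state is central in both members.

B: That leaves the product side.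

A: For the two methoxy products, the reaction energy in electronic energy at B3LYP-D3/TZVP in the gas phase (between the molecules of the two sides, each as the data set optimised it on its own) for the isopropyl member, -1.6 kcal/mol, is higher than that for the vinyl member, -5.0 kcal/mol.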